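In `C[C:9](O)=[O:8].C[CH2:6][C:3](C)(N)[OH:4]>>C[C:3](N)=[O:4].C[C:9](O)([OH:8])[CH2:6]C`, the bonds to be made are C6-C9 and H4-O8, and the bonds to be broken are C3-C6 and O4-H4. In this step a carbon-carbon bond forms, a hydrogen-oxygen bond forms, a carbon-carbon bond breaks, a hydrogen-oxygen bond breaks, a carbon-oxygen single bond becomes a double bond and a carbon-oxygen double bond becomes a single bond; the steps of its class, steps that start from two molecules, taken from a public data set and computed anew, all share this pattern of bonds between the same elements. Membership goes by the changing bonds and by which of them share an atom, not by what else the molecules bear; the largest member has 10 non-hydrogen atoms.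

Acetic acid, `C[C:9](=[O:8])O`, is one reactant: its carboxyl carbon C9 bears a methyl group, a hydroxyl group and the doubly bonded oxygen O8. The other reactant, `C[CH2:6][C:3](C)(N)[OH:4]`, has a saturated carbon C3 bearing four groups: a methyl group, an amino group, the hydroxyl group made up of O4 and H4, and an ethyl group joined through its methylene carbon C6. C3 and C9 each bear one reacting oxygen and one further heteroatom, nitrogen on C3 and the hydroxyl oxygen on C9. All four species are neutral as drawn. C3-O4 rises to a double bond, and C9-O8 drops to a single bond. At the saddle point the reacting atoms C3, O4, H4, O8, C9 and C6 form a ring of six atoms, taken in that order. The products are acetamide, `C[C:3](N)=[O:4]`, whose carbon C3 now bears the methyl group, the amino group and the doubly bonded O4, and the diol `C[CH2:6][C:9](C)(O)[OH:8]`, whose carbon C9 now bears the ethyl group through C6, the methyl group and two hydroxyl groups, one of them made up of O8 and H4.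

Barriers from the separated molecules, in electronic energy, in the gas phase, on geometries optimised at B3LYP-D3(BJ)/def2-SVP. The barrier of this step: 64.7 kcal/mol at B3LYP/def2-SVP; 57.2 kcal/mol at B3LYP-D3(BJ)/def2-SVP; the move, -7.5 kcal/mol. Its class, 119 steps computed alike, has a median of -6.4 kcal/mol for that change, with eight of ten from -8.1 kcal/mol to -5.0 kcal/mol: this step lies inside that span. The barrier at B3LYP/def2-SVP with the class's median added came within 1.7 kcal/mol of the barrier at B3LYP-D3(BJ)/def2-SVP in eight of ten or more of these steps: allow for as much on a next step of the class. If nothing is added, this step's barrier at B3LYP/def2-SVP is 7.5 kcal/mol off the one at B3LYP-D3(BJ)/def2-SVP; once the median is added the distance is 1.1 kcal/mol (the sum: 58.3 kcal/mol): within the allowance. This step is itself among the 119 steps counted.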